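In `CC[C:3]1=[C:8](OC)[CH2:4][C:7](=O)[O:2][CH2:1]1>>CC[C:3]([C:8](OC)=[CH2:4])=[CH2:1].O=[C:7]=[O:2]`, an ethyl group sits on C3 and a methoxy group on C8, the two carbons of the ring double bond. C3 has the methylene carbon C1 as its ring neighbour, and C1 is bonded to the ring oxygen O2; C8 has the methylene carbon C4 as its ring neighbour, and C4 is bonded to the carbonyl carbon C7, which joins O2 and bears a second oxygen by a double bond. The reactant is a six-membered cyclic ester, with five carbons and one oxygen in its ring. Two ring bonds break: C4-C7 breaks and C1-O2 breaks, and the ring opens at both places. The fragment cut out of the ring is carbon dioxide, C7 with its two oxygens, and in it O2-C7 rises to a double bond. The other product is an open-chain diene: C3-C1 rises to a double bond, C4-C8 rises to a double bond, and C8-C3 drops to a single bond. C1 and C4 now stand at the two ends of the diene as methylene carbons. We have computed 45 reactions of this reaction's class ourselves and counted them into a card (a summary in numbers, counted over reactions of one class); as drawn, each of them is a retro-hetero-Diels-Alder loss of carbon dioxide from a 3,6-dihydro-2-pyranone to a diene; without exception they start from a 3,6-dihydro-2-pyranone with groups at positions 4 and 5, neither of them an aryl or hetaryl group; in all they have 9 to 12 non-hydrogen atoms. The setting: electronic energy, ωB97M-V/def2-TZVP//B3LYP-D3(BJ)/def2-SVP, the gas phase; a barrier is measured from the minimum at the reactant end of the path. 45.3 kcal/mol is the card's median barrier, and 36.4 kcal/mol to 50.5 kcal/mol holds eight of ten of its barriers. With each member left out in turn, the median of the others misses its barrier by 3.3 kcal/mol on the mean and comes within two kcal/mol for 58% of them. For this reaction, left out of the count, the card says 45.4 kcal/mol. For this reaction the calculation gives a barrier of 33.2 kcal/mol. Of the card's barriers eight in ten fill a range, and this one lies under its lower end. The estimate missed by 12.2 kcal/mol, too high; that is larger than the card's mean error of 3.3 kcal/mol. At the saddle point, the card has C4-C7 between 1.69 Å and 1.80 Å in eight of ten reactions and estimates 1.75 Å; calculated: 1.67 Å; the card has C1-O2 between 2.14 Å and 2.22 Å in eight of ten reactions and estimates 2.18 Å; calculated: 2.19 Å.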